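Before any number is trusted, what do the drawings alone say? The first reactant is `O=[C:2]=[CH:4]Br`. Its C2 carries a doubly bonded oxygen on one side and is doubly bonded to C4 on the other, and C4 bears a bromine and a hydrogen. The second reactant is `C1CO[CH:6]=[CH:7]C1`, a six-membered ring with one oxygen in it. C6 is bonded directly to that ring oxygen, and C7 is bonded to a methylene group of the ring. The product is `O=[C:2]1[C@@H:4](Br)[C@@H:7]2CCCO[C@H:6]12`. In it a four-membered ring of carbon atoms is fused to the six-membered ring, and the carbonyl group is still in place.

Which bonds have to change for that? C2-C6 forms. C4-C7 forms. C4-C2 drops to a single bond, and C6-C7 drops to a single bond as well. The drawings stop here, and several things remain open. How far apart do the reacting atoms stand at the reactant end of the path? Where on the path does the energy peak? Do the two new bonds close at the same pace, or does one of them trail the other? How high is the barrier, and does a second level of theory give the same figure?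

None of these can be asked properly until the terms are fixed. On the energies: energies are given in electronic energy at B3LYP-D3(BJ)/def2-SVP in the gas phase, unless something else is named, and a barrier is counted from the complex of the two partners. On the electronic measures: the charges are IAO charges and the bond orders are of Wiberg's kind, in the IAO basis.

Start at the reactant end and look at the two carbon-carbon distances that are to become bonds. In the calculation, 1% into the stretch of the path in which the bonds change, the electronic energy at B3LYP-D3(BJ)/def2-SVP in the gas phase stands at 10.6 kcal/mol above the complex of the two partners; C4-C7 is 2.80 Å long (bond order 0.01), C2-C6 is 2.38 Å long (0.09).

The next thing to know is where the top of the path lies, and what the same two contacts look like there. As computed, the transition state lies at 40% of the stretch of the path in which the bonds change. At that place, 40% into the stretch of the path in which the bonds change, the electronic energy at B3LYP-D3(BJ)/def2-SVP in the gas phase stands at 26.6 kcal/mol above the complex of the two partners; C4-C7 is 2.50 Å long (bond order 0.30), C2-C6 is 1.73 Å long (0.62).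

Two bond orders at one point are a snapshot. What of the sequence over the whole stretch? Each bond has a mark of its own for this. For the bond at the carbonyl carbon, C2-C6 reaches half of its change at 32% of the stretch of the path in which the bonds change. For the bond at the carbon that bears bromine, C4-C7 reaches half of its change at 54% of that stretch. As for the sequence, along the path C4-C7 lags behind C2-C6.

There remains the height, and how firmly one figure can be held. The path's own top corresponds to a barrier of 26.6 kcal/mol in electronic energy above the complex of the two partners at B3LYP-D3(BJ)/def2-SVP in the gas phase. Single-point energies on the same geometries yield a barrier of 31.2 kcal/mol in electronic energy above the complex of the two partners at ωB97M-V/def2-TZVP//B3LYP-D3(BJ)/def2-SVP in the gas phase.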